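The task is to follow the step `COC[N+:5]([BH-:6](C)C)=[CH2:4]>>COC[N:5]([B:6](C)C)[CH3:4]` along its path, and to state how high its barrier stands and where its transition state lies.

On the left, N5 carries three groups: a methoxymethyl group, the boron atom B6, and the methylene end C4, which is joined to it by a double bond. The carbon of the methoxymethyl group that stands on N5 also bears the ether oxygen, two bonds away from N5. N5 bears a formal positive charge. B6 bears a formal negative charge and holds two methyl groups, N5 and the hydrogen H6, which makes four bonds to boron. C4 carries two hydrogens on this side.

On the right, the former H6 stands on C4, which is now a methyl group on N5 with three hydrogens. B6 keeps its two methyl groups and N5, which makes three bonds to boron. Neither N5 nor B6 bears a formal charge on this side. Comparing the two sides, H6-C4 forms, B6-H6 breaks, and C4-N5 drops to a single bond.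

As drawn, from left to right, this step is a hydride shift from boron to carbon in the Lewis adduct of a borane and an imine. The step starts from the Lewis adduct of the borane and the imine, and the B-N bond stays; the saddle point and the path are computed here for that adduct alone, in the gas phase.

What the drawing leaves open is the energy of the step and the place of its transition state on the path. Energies are given in electronic energy at B3LYP-D3(BJ)/def2-SVP in the gas phase and a barrier is counted from the minimum at the reactant end of the path, unless something else is named. By bond order is meant the Wiberg bond order in the IAO basis, by charge the IAO charge.

How high is the barrier for taking H6 from B6 to C4? The calculation finds a barrier of 27.9 kcal/mol in electronic energy above the minimum at the reactant end of the path at B3LYP-D3(BJ)/def2-SVP in the gas phase. Beside it stands a barrier of 27.1 kcal/mol in electronic energy above the minimum at the reactant end of the path at ωB97M-V/def2-TZVP//B3LYP-D3(BJ)/def2-SVP in the gas phase.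

Where on the path does the transition state lie? The transition state lies at 21% of the stretch of the path in which the bonds change. What do H6-C4 and B6-H6 look like at this point? Once 21% of the stretch of the path in which the bonds change lies behind, the electronic energy at B3LYP-D3(BJ)/def2-SVP in the gas phase has come to 27.9 kcal/mol above the minimum at the reactant end of the path; H6-C4 measures 1.96 Å (bond order 0.10), B6-H6 measures 1.27 Å (0.78). How far along in bond order is the saddle point? The two forming and breaking bonds have made 14% of their change in bond order at the transition state, on average: by that measure (under 40% early, over 60% late) it is early; where it lies on the way, in per cent of the stretch, is another measure.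

The path runs in one stage. The atoms to watch are still H6, C4 and B6.

What has become of H6-C4 and B6-H6 near the close of the stretch? Once 94% of the stretch of the path in which the bonds change lies behind, the electronic energy at B3LYP-D3(BJ)/def2-SVP in the gas phase has come to 5.1 kcal/mol below the minimum at the reactant end of the path; H6-C4 measures 1.12 Å (bond order 0.87), B6-H6 measures 1.92 Å (0.06). At 94% of that stretch the path is not yet at its end: the energy there lies 32.3 kcal/mol above the minimum at the product end of the path. The step comes out with a reaction energy that comes to -37.4 kcal/mol in electronic energy between the minima at the two ends of the path at B3LYP-D3(BJ)/def2-SVP in the gas phase.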